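Start with what hangs on the atoms that react, in the reaction as drawn: `[H]/N=[C:5](/C)[C:8](C)(C)[NH:6][CH3:3]>>C[C-:8](C)[NH+:6]=[CH2:3].[H]/N=[CH:5]/C`. C5 is an imine carbon. It carries a methyl group, a double bond to a nitrogen with one hydrogen on it, and the bond to C8. C8 is a quaternary carbon with two methyl groups, and its other two neighbours are C5 and the amine nitrogen N6. N6 carries one hydrogen and a methyl group, and the carbon of that methyl group is C3. H3 is one of the three hydrogens on C3.

Reading the two sides against each other, C5-H3 forms, C8-C5 breaks and C3-H3 breaks. So H3 goes from C3 to C5, and the molecule comes apart into two fragments. One fragment is `[H]/N=[CH:5]/C`, an imine with the former H3 on C5. The other is `[CH2:3]=[NH+:6][C-:8](C)C`, drawn with a formal plus charge on N6 and a formal minus charge on C8.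

From the structures alone the forecaster judged that charged fragment to be a high-energy species. It reasoned that nothing in the two methyl groups or the imine would offer conjugation to lower it. The forecaster concluded that the step should be strongly uphill and that the transition state should sit late, looking more like the two fragments than the reactant. H3 was expected to move toward C5 as a hydride-like unit, with the lone pair on N6 pushing electron density through C3. The forecaster argued that this transfer could begin while C8-C5 was still intact. It expected C3-H3 to stretch before C8-C5 lengthened, so that the hydrogen transfer would form one phase and the carbon-carbon cleavage a second one, on the way over a single saddle point. It guessed a figure for the barrier from the uphill step, the awkward shift of the hydrogen and the poorly stabilised fragment.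

Now the calculation. Unless something else is named, an energy here is an electronic energy at B3LYP-D3(BJ)/def2-SVP in the gas phase, and a barrier is counted from the minimum at the reactant end of the path. By bond order is meant the Wiberg bond order in the IAO basis. Three bonds are worth watching along the way: C5-H3, C8-C5 and C3-H3. Take the climb at one point and ask how near H3 stands to C5, how much of C8-C5 remains and what has become of C3-H3. 27% into the stretch of the path in which the bonds change, the electronic energy at B3LYP-D3(BJ)/def2-SVP in the gas phase stands at 40.5 kcal/mol above the minimum at the reactant end of the path; C5-H3 is 1.89 Å long (bond order 0.08), C8-C5 is 2.07 Å long (0.67), C3-H3 is 1.12 Å long (0.87).

The next thing I want to know is where the top of the climb lies. The transition state comes at 50% of the stretch of the path in which the bonds change. In the calculation the climb to that top is a barrier of 64.4 kcal/mol in electronic energy above the minimum at the reactant end of the path at B3LYP-D3(BJ)/def2-SVP in the gas phase. Beside it stands a barrier of 73.3 kcal/mol in electronic energy above the minimum at the reactant end of the path at ωB97M-V/def2-TZVP//B3LYP-D3(BJ)/def2-SVP in the gas phase. On the height of that climb, the blind forecast of 50.0 kcal/mol for the barrier in electronic energy above the minimum at the reactant end of the path at B3LYP-D3(BJ)/def2-SVP in the gas phase lies 14.4 kcal/mol under the calculated value. The blind forecast that the transition state would be late holds: judged by how far the bond changes have come, the transition state is late.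

Then comes the question any synthetic chemist asks when one molecule makes and breaks several bonds in a single step: do they go one after the other, or together? Each of the three has a midpoint to read. C3-H3 is half changed at 46% of the stretch of the path in which the bonds change, and C8-C5 is half changed at 44% of that stretch. On the receiving end, C5-H3 is half changed at 46% of that stretch. The blind forecast that the path would run in two stages does not hold: along the path the bonds change in one stage. As for the sequence, the forecast that C3-H3 would change before C8-C5 along the path has the numbers leaning against it: they put C8-C5 ahead, clearly so partway up the climb, though not by enough on every measure for a firm call.

That leaves the far side of the top, and the same three bonds to read there. 97% into the stretch of the path in which the bonds change, the electronic energy at B3LYP-D3(BJ)/def2-SVP in the gas phase stands at 50.4 kcal/mol above the minimum at the reactant end of the path; C5-H3 is 1.11 Å long (bond order 0.88), C8-C5 is 2.63 Å long (0.06), C3-H3 is 2.09 Å long (0.06). At 97% of that stretch the path is not yet at its end: the energy there lies 9.6 kcal/mol above the minimum at the product end of the path. The calculation gives a reaction energy of 40.8 kcal/mol in electronic energy between the minima at the two ends of the path at B3LYP-D3(BJ)/def2-SVP in the gas phase. With the geometries unchanged, a better level, ωB97M-V/def2-TZVP, gives this step a reaction energy of +48.6 kcal/mol.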